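Which bonds have to be made in `COC[N:4]=[N+:7]=[N-:5].C[C:3](C)=[CH:6]OC(F)(F)F>>COC[N:4]1[N:7]=[N:5][C@H:6](OC(F)(F)F)[C:3]1(C)C`? Two new ones, N4-C3 and N5-C6. Now read the rest off the drawing. C3-C6 drops to a single bond, and N4-N7 drops to a single bond too. In the product, N4, N7, N5, C6 and C3 make up a ring of five atoms. Which groups does that ring carry? N4 carries the methoxymethyl group, C3 carries two methyl groups, and C6 carries a hydrogen and the trifluoromethoxy group.

The step drawn here, read from left to right, is a 1,3-dipolar cycloaddition of an azide to an alkene.

You need to keep one thing straight about the structures. The saddle point and the minima on both sides were optimised at B3LYP-D3(BJ)/def2-SVP, and every other level you meet today is a single point on those geometries. Two questions are open, then. How high is the barrier on the way to the product? And how far does that number differ from level to level?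

Before any energy, fix the convention: the setting, unless another is named: electronic energy, B3LYP-D3(BJ)/def2-SVP, the gas phase, with a barrier measured from the separated molecules.

Start with the level that produced the structures. For the two molecules coming together, the calculation finds a barrier that comes to 16.2 kcal/mol in electronic energy above the separated molecules at B3LYP-D3(BJ)/def2-SVP in the gas phase. What does the next single point say? It gives a barrier that comes to 16.7 kcal/mol in electronic energy above the separated molecules at PBE0-D3(BJ)/def2-SVP//B3LYP-D3(BJ)/def2-SVP in the gas phase. And the remaining single point? There you have a barrier that comes to 21.6 kcal/mol in electronic energy above the separated molecules at ωB97X-D/6-311+G(d,p)//B3LYP-D3(BJ)/def2-SVP in the gas phase.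

Now turn to the two ends of the path. What separates the product from the starting molecules? Taking the levels in the same order, you begin with a reaction energy that comes to -29.8 kcal/mol in electronic energy between the separate, relaxed molecules of the two sides at B3LYP-D3(BJ)/def2-SVP in the gas phase. The next single point brings a reaction energy that comes to -36.9 kcal/mol in electronic energy between the separate, relaxed molecules of the two sides at PBE0-D3(BJ)/def2-SVP//B3LYP-D3(BJ)/def2-SVP in the gas phase. The remaining one brings a reaction energy that comes to -33.3 kcal/mol in electronic energy between the separate, relaxed molecules of the two sides at ωB97X-D/6-311+G(d,p)//B3LYP-D3(BJ)/def2-SVP in the gas phase.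

Back to the saddle point, with each single point set beside the level of the structures. How large is the gap in each case? Take them in the same order again. For the next level, from B3LYP-D3(BJ)/def2-SVP to PBE0-D3(BJ)/def2-SVP//B3LYP-D3(BJ)/def2-SVP the barrier, counted from the separated molecules, moves by 0.5 kcal/mol: the two values count as about the same; both barriers are in electronic energy in the gas phase. For the remaining one, from B3LYP-D3(BJ)/def2-SVP to ωB97X-D/6-311+G(d,p)//B3LYP-D3(BJ)/def2-SVP the barrier, counted from the separated molecules, rises by 5.4 kcal/mol; both barriers are in electronic energy in the gas phase.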